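`Br[C:3]#[N+:8][O-:6].CC[C:5](C=O)=[CH2:4]`

Reading the drawings: the alkene `[CH2:4]=[C:5](C=O)CC` has a methylene end, C4, and its other alkene carbon, C5, carries an ethyl group and an aldehyde group. The other reactant is a chain of C3, N8 and O6, with bromine on C3 in the bromo member, `[O-:6][N+:8]#[C:3]Br`, and a cyano group on C3 in the cyano member, `N#C[C:3]#[N+:8][O-:6]`. Two bonds form, C3-C4 and O6-C5, and a ring of five atoms closes. C4-C5 drops to a single bond, and C3-N8 goes from triple to double as drawn. C5 ends up carrying oxygen, ethyl and aldehyde, and C3 keeps its group in the ring. That is the whole change: one group, sitting directly on an atom that gains a bond, with the alkene the same in both members.

From the structures alone, one would expect the cyano group to pull the empty orbital of the chain down in energy. The forecaster reasoned that this should strengthen the pairing with the occupied orbital of the alkene. The forecaster argued that a cyano group would draw charge out of C3 and ease the bending of the chain toward the alkene. Bromine should push its lone pairs back into the chain and keep it less willing to bend. Its size should add some cost as C3 approaches C4. The forecaster concluded that the cyano member would have the lower barrier, and it guessed a figure for the gap.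

Energies are given in electronic energy at ωB97M-V/def2-TZVP//B3LYP-D3(BJ)/def2-SVP in the gas phase, unless something else is named, and a barrier is counted from the separated molecules. On the order of the pair, the blind forecast that the cyano member would have the lower barrier does not hold: the barrier in electronic energy above the separated molecules at ωB97M-V/def2-TZVP//B3LYP-D3(BJ)/def2-SVP in the gas phase for the bromo member, 9.5 kcal/mol, is lower than that for the cyano member, 12.5 kcal/mol. The blind forecast of 1.5 kcal/mol for the gap by which the cyano member would lie below the other, both barriers taken in electronic energy above the separated molecules at ωB97M-V/def2-TZVP//B3LYP-D3(BJ)/def2-SVP in the gas phase, came out 4.5 kcal/mol too large. Put as the effect of swapping the group, the calculation has it that the barrier in electronic energy above the separated molecules at ωB97M-V/def2-TZVP//B3LYP-D3(BJ)/def2-SVP in the gas phase of the bromo member lies 3.0 kcal/mol below that of the cyano member. For comparison, the barrier in electronic energy above the separated molecules at B3LYP-D3(BJ)/def2-SVP in the gas phase for the cyano member, 8.8 kcal/mol, is higher than that for the bromo member, 4.2 kcal/mol.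

Now the transition states, side by side. Charges are IAO charges and bond orders are Wiberg bond orders in the IAO basis, at B3LYP-D3(BJ)/def2-SVP. The transition state is early in both members. The forming bond at the varied atom is C3-C4, the one to look at next. In the optimised structures, C3-C4 at the transition state of the bromo member, 2.25 Å, is longer than that bond at the transition state of the cyano member, 2.21 Å. Then come the other new bond, O6-C5, and the two alkene carbons. For these, the two members are about the same in the O6-C5 distance, the charge on C4 and the charge on C5, all at the transition state. Back to the atom that bears the group: what charge sits on C3? The charge on C3 at the transition state of the bromo member, -0.12 e, is more negative than that at the transition state of the cyano member, 0.00 e. With both rings closed, the reaction energy in electronic energy between the separate, relaxed molecules of the two sides at ωB97M-V/def2-TZVP//B3LYP-D3(BJ)/def2-SVP in the gas phase for the cyano member, -50.2 kcal/mol, is higher than that for the bromo member, -55.9 kcal/mol. One atom remains on the list: O6, which bonds to C5. The charge on O6 at the transition state of the bromo member, -0.30 e, is more negative than that at the transition state of the cyano member, -0.26 e. Does the charge on O6 at the transition state go along with the barrier?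

In this pair the lower barrier in electronic energy above the separated molecules at ωB97M-V/def2-TZVP//B3LYP-D3(BJ)/def2-SVP in the gas phase goes with the more negative charge on O6 at the transition state.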